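`O=CC[N:4]1C[CH2:2]1`

What does it take to shift H2 from C2 to N4 in `O=CC[N:4]1C[CH2:2]1>>O=CC[NH+:4]1C[CH-:2]1`, and how far does the barrier for that step depend on the kind of calculation?

Start with the bonds: N4-H2 forms and C2-H2 breaks, and the two bonds share H2. The steps classed with this one are steps that start from one molecule, taken from two public data sets and computed anew; they share one pattern of bonds with it: a hydrogen-nitrogen bond forms and a carbon-hydrogen bond breaks. Membership goes by the changing bonds and by which of them share an atom, not by what else the molecule bears; the largest member has 9 non-hydrogen atoms.

Now look at the reactant, reading from left to right. It is a single neutral molecule with an aldehyde group at one end: a carbon double-bonded to oxygen and bearing one hydrogen. That carbon is joined to a methylene carbon, and the methylene carbon is joined to N4. N4 is a member of a three-membered ring with two ring carbons, one of which is C2, and each ring carbon is a methylene group as drawn. N4 has three bonds to carbon, bears no hydrogen and carries no formal charge. C2 has two ring bonds, one to N4 and one to the other ring carbon, and two hydrogens, of which H2 is the one that leaves. In the product, N4 now bears the former H2 and a formal positive charge, C2 bears one hydrogen and a formal negative charge, and the two charged atoms are ring neighbours.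

On geometries from B3LYP-D3(BJ)/def2-SVP throughout: electronic energies in the gas phase, with barriers from the minimum at the reactant end of the path. 70.9 kcal/mol at M06-2X/def2-TZVP, 68.8 kcal/mol at ωB97M-V/def2-TZVP: this step's barrier moves by -2.1 kcal/mol between the two. The 223 steps of its class computed alike show -1.2 kcal/mol in the median for that change, eight of ten between -2.5 kcal/mol and 0.0 kcal/mol: this step lies inside that span. The class moves by -1.2 kcal/mol in the median, by less than its allowance; on a single step the median may help or not; the barrier at ωB97M-V/def2-TZVP of a next step computed alike is estimated by its barrier at M06-2X/def2-TZVP with the class's median added, give or take 1.3 kcal/mol: the sum lay that near in eight of ten or more of the steps counted. Left as it stands, this step's 70.9 kcal/mol at M06-2X/def2-TZVP lies 2.1 kcal/mol from its barrier at ωB97M-V/def2-TZVP; adding the median gives 69.7 kcal/mol and leaves 0.9 kcal/mol: within the allowance. The 223 steps counted include this step.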